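`CC(C)C[C:8]1=[CH:6][CH:3]=[CH:9][CH2:7][S:10](=O)(=O)[CH2:2]1`

Look at C7-S10 and C2-S10 in `CC(C)C[C:8]1=[CH:6][CH:3]=[CH:9][CH2:7][S:10](=O)(=O)[CH2:2]1>>CC(C)C[C:8](/[CH:6]=[CH:3]\[CH:9]=[CH2:7])=[CH2:2].O=[S:10]=O`: you have to break both of them. As drawn, from left to right, this step is a cheletropic loss of sulfur dioxide from a 2,7-dihydrothiepine 1,1-dioxide to a hexa-1,3,5-triene whose middle double bond is cis along the chain.

What do you have on the left? One molecule, a ring of seven atoms closed through S10, and S10 carries two oxygens. And on the right? Two molecules: an open chain of six carbons running C2, C8, C6, C3, C9, C7, and sulfur dioxide, which is S10 with those same two oxygens. Does any pair of separate atoms become joined? No, as drawn the new bonds are second bonds between carbons already linked. C7-C9 rises to a double bond, C3-C6 rises to a double bond, and C8-C2 rises to a double bond. C9-C3 drops to a single bond, and C6-C8 drops to a single bond. What sits at the reacting atoms? C2 and C7 are both methylene groups on the left, and on the right they are the two methylene ends of the chain. The one substituent is the isobutyl group on C8, at the C2 end of the chain.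

Both reaction energies are taken between the separate, relaxed molecules of the two sides, the reactant side's energy being taken off the product side's; geometries, harmonic frequencies and energies are all computed at B3LYP-D3(BJ)/def2-SVP in the gas phase; throughout this class one molecule becomes two; each species counts as an ideal gas at 1 atm, 298.15 K. The electronic reaction energy of this step, 18.0 kcal/mol, becomes 0.2 kcal/mol in free energy: the correction amounts to -17.8 kcal/mol. -15.1 kcal/mol is the entropy term by itself: splitting one molecule into two trades vibration for translation and rotation; zero-point energy and thermal enthalpy make up the other -2.7 kcal/mol of the correction. Across all classes, over 8,144 computed steps in which one molecule becomes two (none larger than 24 non-hydrogen atoms), the median correction is -15.1 kcal/mol, four in five from -17.1 kcal/mol to -13.3 kcal/mol; so a step of no known class is estimated by its electronic reaction energy less 15.1 kcal/mol, with 2.0 kcal/mol as the margin. That margin comes from the steps counted, most of which lose a small molecule, and does not hold for every class: many steps that split a molecule take off about 18 kcal/mol. -18.0 kcal/mol is the median correction of 137 counted steps of this one class; four in five of them lie from -18.7 kcal/mol to -17.6 kcal/mol; the step told here stands inside that range. The finer rule puts the reaction energy in free energy of a further step of the class at its electronic reaction energy less 18.0 kcal/mol, margin 0.7 kcal/mol, that range's farthest reach from its median; what the margin covers is the correction's spread, not the error of a reaction energy. On this step, by the count of molecules alone, 18.0 kcal/mol less 15.1 kcal/mol gives 2.9 kcal/mol, 2.7 kcal/mol from the computed 0.2 kcal/mol: outside the count's margin of 2.0 kcal/mol. With the class's median instead, 18.0 kcal/mol less 18.0 kcal/mol makes 0.0 kcal/mol, 0.2 kcal/mol away from the computed 0.2 kcal/mol, inside the class's margin of 0.7 kcal/mol; of the two the class's rule lands nearer.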